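`O=C(C(F)(F)F)[C:3]1([C:5](=[O:9])[N-:7][Br:6])CC1`

A three-membered carbon ring carries everything here. One ring carbon, C3, holds two carbonyl groups. One of them bears a trifluoromethyl group; the other is C5, with O9 and N7 on it. N7 carries the negative charge and the bromine, Br6. The step as drawn is `O=C(C(F)(F)F)[C:3]1([C:5](=[O:9])[N-:7][Br:6])CC1>>O=C(C(F)(F)F)[C:3]1([N:7]=[C:5]=[O:9])CC1.[Br-:6]`.

As drawn, from left to right, this step is a Hofmann rearrangement of an N-haloamide anion to an isocyanate and a halide ion.

Reading the two sides against each other, C3-N7 forms, C3-C5 breaks and N7-Br6 breaks. C5-N7 rises to a double bond, and the bromine leaves as bromide. The three-membered ring is still there on the product side.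

How high is the climb to the saddle point? Which kind of energy goes with that figure, and from which starting point is it counted? One saddle point can carry several correct numbers, so each has to be quoted with its terms.

Unless something else is named, an energy here is an electronic energy at ωB97M-V/def2-TZVP on geometries from B3LYP-D3(BJ)/ma-def2-SVP (with p functions on hydrogen) in a conductor-like polarizable continuum model of water and a barrier is counted from the reactant at its lowest located minimum; the geometries were optimised in that medium too.

On that footing, the step has a barrier of 25.4 kcal/mol above the reactant at its lowest located minimum, in electronic energy at ωB97M-V/def2-TZVP//B3LYP-D3(BJ)/ma-def2-SVP (with p functions on hydrogen) in a conductor-like polarizable continuum model of water.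

With zero-point energy included, the step shows a barrier of 23.7 kcal/mol above the reactant at its lowest located minimum, in electronic energy with zero-point energy at ωB97M-V/def2-TZVP//B3LYP-D3(BJ)/ma-def2-SVP (with p functions on hydrogen) in a conductor-like polarizable continuum model of water.

Enthalpy comes next, with a barrier of 24.0 kcal/mol above the reactant at its lowest located minimum, in enthalpy at ωB97M-V/def2-TZVP//B3LYP-D3(BJ)/ma-def2-SVP (with p functions on hydrogen) in a conductor-like polarizable continuum model of water.

Then comes the figure a synthetic chemist tends to ask for. The free energy of activation is the difference in free energy between the saddle point and the minimum the count starts from.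

The harmonic treatment gives a barrier of 22.8 kcal/mol above the reactant at its lowest located minimum, in free energy (harmonic, 1 atm) at ωB97M-V/def2-TZVP//B3LYP-D3(BJ)/ma-def2-SVP (with p functions on hydrogen) in a conductor-like polarizable continuum model of water.

With the low modes treated after Grimme, the step has a barrier of 23.1 kcal/mol above the reactant at its lowest located minimum, in free energy (low modes after Grimme, 1 atm) at ωB97M-V/def2-TZVP//B3LYP-D3(BJ)/ma-def2-SVP (with p functions on hydrogen) in a conductor-like polarizable continuum model of water.

The standard state is the remaining switch. The harmonic treatment then comes to a barrier of 22.8 kcal/mol above the reactant at its lowest located minimum, in free energy (harmonic, 1 M) at ωB97M-V/def2-TZVP//B3LYP-D3(BJ)/ma-def2-SVP (with p functions on hydrogen) in a conductor-like polarizable continuum model of water.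

The low-mode treatment comes to a barrier of 23.1 kcal/mol above the reactant at its lowest located minimum, in free energy (low modes after Grimme, 1 M) at ωB97M-V/def2-TZVP//B3LYP-D3(BJ)/ma-def2-SVP (with p functions on hydrogen) in a conductor-like polarizable continuum model of water.

All of these counts begin at the same place. The path also has a starting point of its own, and from it the calculation gives a barrier of 21.8 kcal/mol above the minimum at the reactant end of the path, in electronic energy at ωB97M-V/def2-TZVP//B3LYP-D3(BJ)/ma-def2-SVP (with p functions on hydrogen) in a conductor-like polarizable continuum model of water.

Where does the step lead?

The step shows a reaction energy that comes to -37.3 kcal/mol between the minima at the two ends of the path, in electronic energy at ωB97M-V/def2-TZVP//B3LYP-D3(BJ)/ma-def2-SVP (with p functions on hydrogen) in a conductor-like polarizable continuum model of water.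

The calculation also gives a reaction energy that comes to -40.7 kcal/mol between the minima at the two ends of the path, in electronic energy at B3LYP-D3(BJ)/ma-def2-SVP (with p functions on hydrogen) in a conductor-like polarizable continuum model of water.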